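`C[CH:6]=[O:5].C[CH:8]1CC=[C:3]1[CH3:2]`

Methyl groups sit on C6 and on C8, and C2 is itself a methyl carbon on the ring atom C3, in the reaction as drawn: `C[CH:6]=[O:5].C[CH:8]1CC=[C:3]1[CH3:2]>>C[CH:6]([OH:5])[CH:8](C)CC=[C:3]=[CH2:2]`. In this step a carbon-carbon bond forms, a hydrogen-oxygen bond forms, a carbon-carbon bond breaks, a carbon-hydrogen bond breaks, a carbon-carbon single bond becomes a double bond and a carbon-oxygen double bond becomes a single bond; the steps of its class, steps that start from two molecules, taken from a public data set and computed anew, all share this pattern of bonds between the same elements. In the steps of one class the same bonds change and the same ones share an atom; the members have at most 10 non-hydrogen atoms. One partner is acetaldehyde, `C[CH:6]=[O:5]`: C6 carries a hydrogen and a methyl group beside its double bond to O5. The other, `[CH3:2][C:3]1=CC[CH:8]1C`, is a cyclobutene with a four-membered ring. C3 is an alkene carbon of that ring, doubly bonded to a ring methine carbon, singly bonded to C8 and carrying the methyl carbon C2, which holds H2. C8 is the saturated ring neighbour of C3; it bears a hydrogen and a methyl group, and its other ring bond goes to a methylene carbon. The ring bond C8-C3 breaks, and C8 is joined to C6 through the new bond C6-C8. C2-H2 breaks, and H2 is taken up by O5 in the new bond O5-H2. C6-O5 drops to a single bond and C2-C3 rises to a double bond. At the saddle point the reacting atoms C6, O5, H2, C2, C3 and C8 form a ring of six atoms. The product `[CH2:2]=[C:3]=CC[CH:8](C)[CH:6](C)[OH:5]` is an open chain: C6 now bears a hydroxyl group, and C3 carries two double bonds, as the centre of an allene ending in the methylene carbon C2. Both barriers are electronic energies in the gas phase, counted from the separated molecules, on geometries from B3LYP-D3(BJ)/def2-SVP. Between B3LYP-D3(BJ)/def2-SVP and ωB97M-V/def2-TZVP this step's barrier moves by +10.2 kcal/mol: from 76.3 kcal/mol to 86.5 kcal/mol. That move has a median of +9.4 kcal/mol in its class (48 steps computed alike) and runs from +6.9 kcal/mol to +11.7 kcal/mol in eight of ten: this step lies inside that span. For a next step computed alike expect the barrier at ωB97M-V/def2-TZVP within 2.5 kcal/mol of its barrier at B3LYP-D3(BJ)/def2-SVP plus the class's median: it held in eight of ten or more of these steps. This step's own two misses: 10.2 kcal/mol with nothing added, 0.8 kcal/mol with the median added (85.7 kcal/mol against 86.5 kcal/mol); the second is within the allowance. This step is one of the 48 steps counted.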